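Put yourself where the forecaster stood. It could see the drawn structures, the bonds that change, the level, the medium and the question asked. It could see no number from the calculation, so you should start from the drawing as well. Here is the step: `CCOC(=O)C[S:2]C.COC(=O)[CH2:5][Cl:3]>>CCOC(=O)C[S@+:2](C)[CH2:5]C(=O)OC.[Cl-:3]`. The step drawn here, read from left to right, is a bimolecular alkylation of a sulfide by an alkyl halide to a sulfonium salt. Partner A is `CCOC(=O)C[S:2]C`, which bears S2, and partner B is `COC(=O)[CH2:5][Cl:3]`, which bears Cl3 and C5.

What can you read off the drawing? S2 carries a methyl group and a methylene group that bears an ethyl ester. C5 is a methylene carbon joined to Cl3 and to a methyl ester group. S2-C5 forms and C5-Cl3 breaks in the same step. Two neutral molecules go in, and a cation and a chloride anion come out.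

What would you say from that alone? The forecaster reasoned that two neutral partners would build up charge separation, and that the polar continuum would stabilize it while an electrostatic price would remain at the transition state. It reasoned that the primary carbon C5 would be well suited to attack from the back. It also reasoned that the ester group beside C5 would lower the barrier compared with a plain alkyl chloride. The forecaster thought that the ester group near S2 would blunt the nucleophile and nudge the barrier back up. For the lengths, the forecaster reasoned that soft and polarizable sulfur would form a long bond to carbon, so the forming bond should be fairly stretched at the transition state. It expected C5-Cl3 to be stretched as well. The forecaster judged that forming the sulfonium ion in a polar medium would be close to thermoneutral, so the transition state should sit roughly midway.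

Now open the calculation. What does the path look like? The path runs in one stage, and its saddle point has a single imaginary frequency of 419i cm-1.

Take the breaking bond, with C5-Cl3 measuring 1.82 Å at the reactant end of the path and then C5-Cl3 measuring 2.36 Å at the transition state. The forecast of 2.30 Å for C5-Cl3 came out 0.06 Å too short, which counts as a hit. Turn to the forming bond, and you meet S2-C5 measuring 1.83 Å at the product end of the path and then S2-C5 measuring 2.42 Å at the transition state. The forecast of 2.40 Å for S2-C5 came out 0.02 Å too short, which counts as a hit.

How far have the bonds come? You need a scale for that, and here the charges are IAO charges and the bond orders are of Wiberg's kind, in the IAO basis, at B3LYP-D3(BJ)/ma-def2-SVP (with p functions on hydrogen). The optimised structure has S2-C5 with a bond order of 0.41 at the transition state and C5-Cl3 with a bond order of 0.42. S2-C5 has covered 43% of the way to its product bond order, and C5-Cl3 has covered 57% of the way to its product bond order. The two forming and breaking bonds have made 50% of their change in bond order on average, with a synchronicity of 0.86 at the transition state. The blind forecast that the transition state would be central holds: this is a central transition state.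

What about the charges? The calculation shows S2 with a charge of 0.06 e at the reactant end of the path and then S2 with a charge of 0.35 e at the transition state. Beside these stand Cl3 with a charge of -0.12 e at the reactant end of the path and then Cl3 with a charge of -0.60 e at the transition state. Completing the set are C5 with a charge of -0.26 e at the reactant end of the path and then C5 with a charge of -0.19 e at the transition state. Counted by molecule, partner A has given up 0.40 e of charge at the transition state, and partner B has taken up 0.40 e of charge at the transition state.

Which pair of orbitals stands closer? Here the gap from the HOMO of partner A to the LUMO of partner B at B3LYP-D3(BJ)/ma-def2-SVP (with p functions on hydrogen), 5.9 eV, is smaller than the gap from the HOMO of partner B to the LUMO of partner A at B3LYP-D3(BJ)/ma-def2-SVP (with p functions on hydrogen), 7.8 eV.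

Now for the energies, and you need the ground rules for those: unless something else is named, an energy here is an electronic energy at ωB97M-V/def2-TZVP on geometries from B3LYP-D3(BJ)/ma-def2-SVP (with p functions on hydrogen) in a conductor-like polarizable continuum model of acetonitrile, and a barrier is counted from the complex of the two partners; the geometries were optimised in that medium too. How is the cost of reaching the saddle point shared out? The electronic distortion energy of partner B at B3LYP-D3(BJ)/ma-def2-SVP (with p functions on hydrogen) in a conductor-like polarizable continuum model of acetonitrile, 27.9 kcal/mol, is larger than that of partner A, 2.2 kcal/mol. Against this stands an electronic interaction energy of -20.6 kcal/mol between the two distorted partners at the transition state at B3LYP-D3(BJ)/ma-def2-SVP (with p functions on hydrogen) in a conductor-like polarizable continuum model of acetonitrile. For the step as a whole, you have a reaction energy in electronic energy between the minima at the two ends of the path at ωB97M-V/def2-TZVP//B3LYP-D3(BJ)/ma-def2-SVP (with p functions on hydrogen) in a conductor-like polarizable continuum model of acetonitrile that comes to 2.0 kcal/mol.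

Two barriers remain. One is a barrier in electronic energy above the separated molecules at B3LYP-D3(BJ)/ma-def2-SVP (with p functions on hydrogen) in a conductor-like polarizable continuum model of acetonitrile that comes to 9.6 kcal/mol. The other, the one the whole question was about, is a barrier in electronic energy above the complex of the two partners at ωB97M-V/def2-TZVP//B3LYP-D3(BJ)/ma-def2-SVP (with p functions on hydrogen) in a conductor-like polarizable continuum model of acetonitrile that comes to 23.2 kcal/mol. The blind forecast of 21.0 kcal/mol for the barrier in electronic energy above the complex of the two partners at ωB97M-V/def2-TZVP//B3LYP-D3(BJ)/ma-def2-SVP (with p functions on hydrogen) in a conductor-like polarizable continuum model of acetonitrile came out 2.2 kcal/mol too low.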